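The forecaster saw only the drawn structures, the bonds that change, the level, the medium and the question asked; it saw no number of the calculation. The reaction as drawn is `COC(=O)[N:6]=[N+:2]=[N-:7].CC(=O)N[CH:9]=[CH2:3]>>COC(=O)[N:6]1[N:2]=[N:7][CH2:3][C@H:9]1NC(C)=O`.

As drawn, from left to right, this step is a 1,3-dipolar cycloaddition of an azide to an alkene.

Partner A is `COC(=O)[N:6]=[N+:2]=[N-:7]`, which bears N2, N6 and N7, and partner B is `[CH2:3]=[CH:9]NC(C)=O`, which bears C3 and C9. In partner A the ester group is bonded to N6, and N7 is the terminal atom of the chain of N6, N2 and N7. In partner B the acetamido nitrogen is bonded to C9, and C3 is the methylene end of the double bond. The new bonds N6-C9 and N7-C3 close a ring of five atoms in the product. C9-C3 drops to a single bond, and N6-N2 drops to a single bond.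

The forecaster reasoned that the ester group on N6 would draw density from the azide and lower its accepting orbital. It reasoned that the acetamido nitrogen on C9 would raise the donating orbital of the alkene and concentrate that orbital on C3. The forecaster concluded that the alkene would donate into the azide, with the terminal carbon C3 seeking the electrophilic terminal nitrogen N7. Strong polarization should give a transition state with marked asynchronicity. The forecaster expected N7-C3 to carry the main charge-transfer interaction and to be the more advanced bond. N6-C9 was expected to lag behind it, as the link between the amide-bearing carbon and the nitrogen with the ester group. The forecaster argued that trading two pi bonds for two sigma bonds should make the step strongly exothermic and push the saddle point toward the reactants. It reasoned that the short leading bond would keep the saddle point from being truly early, and it concluded that the transition state would be central. The forecaster expected the push-pull matching to bring the barrier below that of an unactivated azide-alkene pair. The forecaster guessed a value for the barrier above the separated molecules and a length for each forming bond.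

How far apart are the reacting atoms at the top of the path? The optimised saddle point has a single imaginary frequency of 332i cm-1. Its geometry contains an N7-C3 distance of 2.09 Å at the transition state. The forecast of 2.05 Å for N7-C3 turned out 0.04 Å too short, which counts as a hit. The other forming bond stands at an N6-C9 distance of 2.26 Å. For this distance, the forecast of 2.35 Å for N6-C9 turned out 0.09 Å too long, which counts as a hit. Ring closure ends with an N6-C9 distance of 1.47 Å at the product end of the path and an N7-C3 distance of 1.47 Å.

How far have the bonds come by then? The bond orders are of Wiberg's kind, in the IAO basis and the charges are IAO charges, at B3LYP-D3(BJ)/def2-SVP. The two forming bonds carry a bond order of 0.41 for N7-C3 at the transition state and a bond order of 0.24 for N6-C9. The bonds within the partners carry a bond order of 1.29 for N6-N2, a bond order of 1.47 for C9-C3 and a bond order of 2.15 for N2-N7. N7-C3 stands at 41% of its change in bond order, and N6-C9 stands at 25% of its change in bond order. The two forming bonds have made 33% of their change in bond order on average. The blind forecast that the transition state would be central does not hold: the transition state is early.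

The structure has a synchronicity of 0.77 at the transition state. N7-C3 makes up 69% of the stretching of the two forming bonds in the imaginary mode, and N6-C9 makes up 31% of the stretching of the two forming bonds in the imaginary mode. Along the path the bonds change in one stage, and along the path N7-C3 changes before N6-C9.

What passes between the two molecules? For the separated partners, the gap from the HOMO of partner B to the LUMO of partner A at B3LYP-D3(BJ)/def2-SVP, 4.7 eV, is smaller than the gap from the HOMO of partner A to the LUMO of partner B at B3LYP-D3(BJ)/def2-SVP, 7.9 eV. Partner B has given up 0.19 e of charge at the transition state, and partner A has taken up 0.19 e of charge at the transition state.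

What does it cost to reach this geometry? Here the level is B3LYP-D3(BJ)/def2-TZVP//B3LYP-D3(BJ)/def2-SVP in the gas phase, energies are told in electronic energy and a barrier is measured from the separated molecules, save where something else is named. The 28.4 kcal/mol of electronic energy to distort partner A, the 8.5 kcal/mol of electronic energy to distort partner B and the electronic interaction energy of -25.0 kcal/mol between them add up to the barrier of 11.9 kcal/mol in electronic energy above the separated molecules at B3LYP-D3(BJ)/def2-SVP in the gas phase. Over the whole step the calculation has a reaction energy of -20.6 kcal/mol at B3LYP-D3(BJ)/def2-TZVP//B3LYP-D3(BJ)/def2-SVP in the gas phase, in electronic energy, between the separate, relaxed molecules of the two sides.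

How high is the barrier? The barrier in electronic energy above the separated molecules in the gas phase, always with the saddle point and the minima on both sides as optimised at B3LYP-D3(BJ)/def2-SVP, comes to 11.9 kcal/mol at B3LYP-D3(BJ)/def2-SVP, 9.8 kcal/mol at B3LYP-D3(BJ)/6-31G(d), 19.0 kcal/mol at M06-2X/6-311+G(d,p), 16.4 kcal/mol at M06-2X/6-31G(d) and 16.6 kcal/mol at B3LYP-D3(BJ)/def2-TZVP. The blind forecast of 15.0 kcal/mol for the barrier in electronic energy above the separated molecules at B3LYP-D3(BJ)/def2-TZVP//B3LYP-D3(BJ)/def2-SVP in the gas phase turned out 1.6 kcal/mol too low, which counts as a hit. On the same geometries the more reliable ωB97M-V/def2-TZVP gives this step a barrier of 19.9 kcal/mol and a reaction energy of -30.5 kcal/mol.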